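`CS[c:2]1o[cH:4][cH:8][cH:6]1.C1CC1[CH:1]=[O:7]`

Six atoms make up the ring in which the bonds change: C2, C6, C8 and C4 from the furan, plus C1 and O7 from the aldehyde. Drawn for the methylthio member, the reaction is `CS[c:2]1o[cH:4][cH:8][cH:6]1.C1CC1[CH:1]=[O:7]>>CS[C@@:2]12O[C@@H:4]([CH:8]=[CH:6]1)[O:7][C@H:1]2C1CC1`. Two bonds form, C2-C1 and C4-O7. The aldehyde carbon ends up on C2 and the aldehyde oxygen ends up on C4, so the aldehyde adds across the two furan carbons that flank the ring oxygen. C1-O7 drops to a single bond. C2-C6 and C8-C4 each drop to a single bond as well, and C6-C8 rises to a double bond. The furan oxygen keeps both of its bonds and now bridges C2 and C4. The cyclopropyl ring stays on C1, and none of its bonds changes as drawn.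

Every member uses the aldehyde `O=CC1CC1`. What differs is the furan, and the difference sits on C2, one of the six ring atoms and a carbon that takes a new bond. The four furans are `CS[c:2]1[cH:6][cH:8][cH:4]o1`, `Br[c:2]1[cH:6][cH:8][cH:4]o1`, `Cl[c:2]1[cH:6][cH:8][cH:4]o1` and `CO[c:2]1[cH:6][cH:8][cH:4]o1`, carrying the methylthio, bromo, chloro and methoxy groups in that order. They fall into two pairs as drawn. The bromo and chloro members have a halogen joined straight to C2, with nothing beyond it. The methylthio and methoxy members join C2 through sulfur and oxygen respectively, and each of those atoms carries a methyl group.

For anyone choosing a furan for this addition, the questions are plain. How high is the climb for each group on C2? Do the two pairs as drawn stay apart? What else changes from member to member along with the climb?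

Energies come in here, and unless something else is named, an energy here is an electronic energy at ωB97M-V/def2-TZVP on geometries from B3LYP-D3(BJ)/def2-SVP in the gas phase, and a barrier is counted from the separated molecules. In the calculation, the barrier in electronic energy above the separated molecules at ωB97M-V/def2-TZVP//B3LYP-D3(BJ)/def2-SVP in the gas phase for the bromo member, 26.7 kcal/mol, is lower than that for the methylthio member, 27.8 kcal/mol. Turning to the remaining two furans, the barrier in electronic energy above the separated molecules at ωB97M-V/def2-TZVP//B3LYP-D3(BJ)/def2-SVP in the gas phase for the chloro member, 26.8 kcal/mol, is lower than that for the methoxy member, 28.4 kcal/mol. The four members span a range of 1.7 kcal/mol between the lowest and the highest value of the barrier in electronic energy above the separated molecules at ωB97M-V/def2-TZVP//B3LYP-D3(BJ)/def2-SVP in the gas phase in the series.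

Next comes the balance between the two sides of the reaction. How do the separate starting molecules compare in energy with the finished product? In rising order of the reaction energy in electronic energy between the separate, relaxed molecules of the two sides at ωB97M-V/def2-TZVP//B3LYP-D3(BJ)/def2-SVP in the gas phase: the methoxy member, 1.5 kcal/mol, and the bromo member, 1.6 kcal/mol, and the chloro member, 1.8 kcal/mol, about the same; the methylthio member, 3.6 kcal/mol.

C2 holds the varied group and takes the new bond to C1. The next thing to look at is its charge at the transition state. Bond orders are Wiberg bond orders in the IAO basis and charges are IAO charges, at B3LYP-D3(BJ)/def2-SVP. In rising order of the charge on C2 at the transition state: the methylthio member, 0.04 e; the bromo member, 0.08 e; the chloro member, 0.13 e; the methoxy member, 0.34 e. Does that charge go along with the barrier here?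

Among the four members, in two of the three pairs that differ in both, the lower barrier in electronic energy above the separated molecules at ωB97M-V/def2-TZVP//B3LYP-D3(BJ)/def2-SVP in the gas phase goes with the less positive charge on C2 at the transition state, in the other one with the more positive: the two do not go one way together.

Now the two new bonds. How far apart are the atoms of each one at the transition state? The optimised structures have C2-C1 at 1.93 Å and C4-O7 at 1.92 Å at the transition state of the methylthio member and C2-C1 at 1.93 Å and C4-O7 at 1.95 Å at the transition state of the bromo member. The other two furans give C2-C1 at 1.92 Å and C4-O7 at 1.95 Å at the transition state of the chloro member and C2-C1 at 1.93 Å and C4-O7 at 1.97 Å at the transition state of the methoxy member. As for the place of this point on the path from the starting molecules to the product, the transition state is central in all four members.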